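Question: for the step `C=[C:9]1C[C@@:4]1(O)/[CH:1]=[NH+:2]\[CH-:8]C>>C=[C:9]1C[C:4](O)=[CH:1][NH:2][CH:8]1C`, how high is the barrier, how long are the two changing ring bonds at the transition state, and where on the path does that transition state lie?

On seeing the structures, the forecaster thought of a ring expansion in which a small ring is given up for a larger one. The drawn structures allow that reading. In the reactant `C=[C:9]1C[C@@:4]1(O)/[CH:1]=[NH+:2]\[CH-:8]C`, C4 and C9 are two atoms of a three-membered ring. C4 carries the hydroxyl group and the carbon C1, which is drawn with a double bond to the positively charged N2. C9 carries the exocyclic methylene group. C8 is the carbon with the formal negative charge, bonded to N2 and to a methyl group. In the product `C=[C:9]1C[C:4](O)=[CH:1][NH:2][CH:8]1C`, both formal charges are gone and the ring is six-membered. The bond C8-C9 forms, and the bond C4-C9 breaks.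

The forecaster reasoned that the hydroxyl group on C4 would push electron density toward C1 and N2 once the small ring opens. It expected N2 to take back its lone pair, so that the charges would cancel. The forecaster pictured C9 as short of electrons at that moment, and it mistakenly thought that the neighbouring methylene group would spread that positive character as in an allyl system, although C9 is vinylic, not allylic. C8 was thought to be close enough to C9 to slide in. The forecaster argued that the opening of the small ring, the cancelling of the charges and the supposed allylic spreading should all pull the same way, so it expected a strongly exothermic step with a low barrier. From a product lying so low and a reactant so high in energy, the forecaster inferred that the transition state should be early. It expected C4-C9 to be moderately stretched there, while C8-C9 should still be long.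

Now to what the calculation gives, beginning with geometry. At the start of the path the small ring shows a C4-C9 distance of 1.48 Å at the reactant end of the path. The optimised saddle point has a C8-C9 distance of 2.34 Å at the transition state, and the same contact ends as a C8-C9 distance of 1.52 Å at the product end of the path. For this new bond, the blind forecast of 2.35 Å for C8-C9 at the transition state came out 0.01 Å too long, which counts as a hit. The ring bond that opens is found with a C4-C9 distance of 1.57 Å. The forecast of 1.95 Å for C4-C9 came out 0.38 Å too long.

How far have the bonds changed at that point? A convention is needed here: the bond orders are of Wiberg's kind, in the IAO basis and the charges are IAO charges, at B3LYP-D3(BJ)/def2-SVP. On that scale the saddle point shows a bond order of 0.28 for C8-C9 at the transition state and a bond order of 0.81 for C4-C9. The two flanking bonds come with a bond order of 1.26 for C8-N2 and a bond order of 1.13 for C4-C1. Expressed as progress, C8-C9 has made 28% of its change in bond order, and C4-C9 has made 15% of its change in bond order. Over both, the two forming and breaking bonds have made 22% of their change in bond order on average. The calculation also finds that the path runs in one stage. On the position of the saddle point along the path, the blind forecast that the transition state would be early holds: this is an early transition state.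

The charges can be followed atom by atom. The carbon drawn with the negative charge appears as C8 with a charge of -0.18 e at the reactant end of the path and as C8 with a charge of -0.13 e at the transition state. Its partner in the new bond is C9 with a charge of -0.01 e at the reactant end of the path and C9 with a charge of -0.03 e at the transition state. The hydroxyl-bearing carbon is C4 with a charge of 0.20 e at the reactant end of the path and C4 with a charge of 0.21 e at the transition state.

What remains is the energy, and its convention comes with it: unless something else is named, an energy here is an electronic energy at ωB97M-V/def2-TZVP on geometries from B3LYP-D3(BJ)/def2-SVP in the gas phase, and a barrier is counted from the minimum at the reactant end of the path. Across the whole step the computed result is a -77.0 kcal/mol reaction energy in electronic energy between the minima at the two ends of the path at ωB97M-V/def2-TZVP//B3LYP-D3(BJ)/def2-SVP in the gas phase. The climb to the saddle point comes out as a barrier of 16.8 kcal/mol in electronic energy above the minimum at the reactant end of the path at ωB97M-V/def2-TZVP//B3LYP-D3(BJ)/def2-SVP in the gas phase. Regarding that height, the blind forecast of 12.0 kcal/mol for the barrier in electronic energy above the minimum at the reactant end of the path at ωB97M-V/def2-TZVP//B3LYP-D3(BJ)/def2-SVP in the gas phase came out 4.8 kcal/mol too low.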